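What is the barrier of the step below in two kinds of calculation on one set of geometries, where does that barrier stand among the steps of its class, and what allowance does a next step of the class need? In the reaction as drawn, `C[C:9](Cl)=[C:1]=O.FC(F)(F)C=[C:2]=[O:5]>>C[C@@:9]1(Cl)[C:1](=O)[O:5]/[C:2]1=C\C(F)(F)F`, a methyl group and a chlorine atom sit on C9, and C9 is doubly bonded to C1, the central carbon of the ketene `C[C:9](Cl)=[C:1]=O`. The other ketene, `[O:5]=[C:2]=CC(F)(F)F`, has C2 as its central carbon, doubly bonded to O5, and next to C2 stands a carbon that bears one hydrogen and the trifluoromethyl group. The step drawn here, read from left to right, is a [2+2] cycloaddition of two ketenes to a 4-alkylidene beta-lactone (the diketene type). C1 also bears the oxygen of its own ketene, and that oxygen stays doubly bonded to C1 in the drawn product. Two bonds form between the molecules. C9-C2 forms as a new carbon-carbon bond, from the carbon bearing methyl and chlorine to the central carbon of the trifluoromethyl ketene. C1-O5 forms as a new carbon-oxygen bond, from the central carbon of the chlorinated ketene to the oxygen of the trifluoromethyl ketene. C9-C1 drops to a single bond, and C2-O5 drops to a single bond. No atom leaves, and no hydrogen changes its place. The product `C[C@@:9]1(Cl)[C:1](=O)[O:5]/[C:2]1=C\C(F)(F)F` holds one four-membered ring, a lactone. Round that ring run C9, C1, O5 and C2. C9 now bears the methyl group and the chlorine atom beside its two ring bonds, and it is drawn as a stereocentre with one configuration. C1 is the carbonyl carbon of the lactone, and C2 carries the exocyclic double bond to the carbon with the trifluoromethyl group, drawn with one defined geometry. Barriers from the separated molecules, in electronic energy, in the gas phase, on geometries optimised at B3LYP-D3(BJ)/def2-SVP. The barrier of this step: 12.5 kcal/mol at B3LYP-D3(BJ)/def2-SVP; 14.8 kcal/mol at ωB97M-V/def2-TZVP; the move, +2.3 kcal/mol. Over 266 steps of the class, computed alike, that change has a median of +2.4 kcal/mol; its middle eight tenths run from +0.7 kcal/mol to +3.4 kcal/mol: this step lies inside that span. A next step of this class computed alike: its barrier at B3LYP-D3(BJ)/def2-SVP plus the class's median, give or take 1.7 kcal/mol, is what to expect at ωB97M-V/def2-TZVP: it held in eight of ten or more of these steps. This step's own sum, 14.9 kcal/mol, misses its barrier at ωB97M-V/def2-TZVP by 0.1 kcal/mol: within the allowance.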